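Drawn as `COC(=O)[C:3]#[N+:4][N-:9]C.FC(F)(F)[C:1]#[CH:5]>>COC(=O)[c:3]1[n:4][n:9](C)[c:1](C(F)(F)F)[cH:5]1`, this case places an ester group on C3, a methyl group on N9 and a trifluoromethyl group on C1, and leaves C5 with its hydrogen. In `C[N-:9][N+:4]#[C:3]C(=O)OC`, C3 is joined to N4 by a triple bond, N4 bears a formal positive charge, and N9, bonded to N4, bears a formal negative charge. The three atoms make a chain with C3 and N9 as its ends. In `[CH:5]#[C:1]C(F)(F)F`, C1 and C5 share a triple bond, so this partner also offers two ends, one carrying the trifluoromethyl group and one carrying a hydrogen.

Two bonds form. C3-C5 joins the carbon with the ester group to the carbon with the hydrogen, and N9-C1 joins the nitrogen with the methyl group to the carbon with the trifluoromethyl group. Each end of the chain thus finds one end of the partner's triple bond, so a ring closes. The product `COC(=O)[c:3]1[cH:5][c:1](C(F)(F)F)[n:9](C)[n:4]1` has a five-membered ring in which the two nitrogens are neighbours. N9 keeps its methyl group and N4 carries no substituent. The trifluoromethyl group stands on the ring carbon next to N9, the ester group stands on the ring carbon next to N4, and C5 with its hydrogen lies between C1 and C3. Nothing leaves: the product holds every atom of both partners, and as drawn it bears no formal charges. C3-C5 and N9-C1 form in the same step, and at the saddle point the reacting atoms form a ring of five atoms.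

Each number in a solvent rests on single points at the gas-phase geometries, in electronic energy at B3LYP-D3(BJ)/def2-SVP, and is set against the gas phase; the barrier is counted from the complex of the two partners; up to 0.5 kcal/mol counts as about the same. The calculation gives this step a barrier of 5.2 kcal/mol in the gas phase. With the conductor-like model, acetonitrile raises the barrier by 0.5 kcal/mol; toluene raises it by 0.2 kcal/mol: both count as about the same as in the gas phase. With SMD, acetonitrile raises the barrier by 0.4 kcal/mol; toluene raises it by 0.3 kcal/mol: both count as about the same as in the gas phase. Which of the two continuum models is used, the conductor-like one or SMD, moves the barrier by no more than 0.5 kcal/mol for either solvent. The charges are IAO charges. The labelled atoms are C3 and N4 of the drawn triple bond, N9 with its methyl group, and C1 and C5 of the partner's triple bond; at them C3-C5 and N9-C1 form, while the computed bond orders of C3-N4, N4-N9 and C5-C1 go down. The labelled atoms bear 0.11 e less charge, whatever its sign, at the transition state than at the reactant end of the path. In every 100 steps computed alike whose labelled atoms bear over 0.10 e less charge, signs aside, at the transition state, acetonitrile in the conductor-like model lowers the barrier in 31, raises it in 33 and leaves it about the same in 36: this step belongs to the 36 with about the same barrier; in SMD acetonitrile leaves this step's barrier about the same.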